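How high is the barrier of the step `CCOc1cccc([C:4]#[N+:9][S-:8])c1.Cl[C:1]#[CH:6]>>CCOc1cccc(-[c:4]2[n:9][s:8][cH:6][c:1]2Cl)c1`, and what does its transition state look like? The aryl ring with its ethoxy group sits on C4, which is triply bonded to N9, and N9 carries S8 at the end of the chain. Chlorine sits on C1 and hydrogen on C6, at the two ends of the other triple bond. Partner A is `CCOc1cccc([C:4]#[N+:9][S-:8])c1`, which bears C4, S8 and N9, and partner B is `[CH:6]#[C:1]Cl`, which bears C1 and C6. The step drawn here, read from left to right, is a 1,3-dipolar cycloaddition of a nitrile sulfide to an alkyne.

Two bonds form, C4-C1 and S8-C6, and none is drawn as breaking. They close a five-membered ring of C4, N9, S8, C6 and C1, with N9 between C4 and S8.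

The forecaster reasoned that sulfur was large and its new bond long, so S8-C6 should stand at the longer distance at the transition state. C4-C1 would still be further along toward its final length, since the forecaster pictured the carbon terminus as the site of best overlap with the alkyne. The forecaster expected a small electronic cost, and it reasoned that bringing two molecules together would add an entropy term on top.

Now the transition state. In the calculation, the saddle point has lengths of 2.38 Å for C4-C1 and 2.66 Å for S8-C6 at the transition state. The finished ring has C4-C1 at 1.45 Å at the product end of the path and S8-C6 at 1.72 Å. The blind forecast of 2.20 Å for C4-C1 at the transition state was 0.18 Å too short. For the sulfur end, the forecast of 2.45 Å for S8-C6 was 0.21 Å too short.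

How far has each bond come? For the progress of the bonds, charges are IAO charges and bond orders are Wiberg bond orders in the IAO basis, at B3LYP-D3(BJ)/def2-SVP. The two forming bonds stand at a C4-C1 bond order of 0.21 at the transition state and an S8-C6 bond order of 0.26, and the two drawn triple bonds show a C4-N9 bond order of 2.19 and a C1-C6 bond order of 2.56. C4-C1 has covered 17% of the way to its product bond order, and S8-C6 has covered 21% of the way to its product bond order. The pair shows a synchronicity of 0.90 at the transition state. Which of the two has come further? The blind forecast that C4-C1 would be further along than S8-C6 at the transition state does not hold: at the transition state, S8-C6 and C4-C1 are about equally far along. On average the two forming bonds stand at 19% of their change in bond order at the transition state, and the saddle point is early. The path runs in one stage.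

For the energetics, energies are given in free energy (low modes after Grimme, 1 M) at ωB97M-V/def2-TZVP//B3LYP-D3(BJ)/def2-SVP in the gas phase, unless something else is named, and a barrier is counted from the separated molecules. What does it cost to bend each partner into shape? The electronic distortion energy of partner A at B3LYP-D3(BJ)/def2-SVP in the gas phase, 13.2 kcal/mol, is larger than that of partner B, 11.4 kcal/mol. Between the two bent partners the calculation finds an electronic interaction energy of -16.2 kcal/mol between the two distorted partners at the transition state at B3LYP-D3(BJ)/def2-SVP in the gas phase.

How high is the climb from the separated molecules? The step faces a 23.3 kcal/mol barrier in free energy (low modes after Grimme, 1 M) above the separated molecules at ωB97M-V/def2-TZVP//B3LYP-D3(BJ)/def2-SVP in the gas phase. The blind forecast of 20.0 kcal/mol for the barrier in free energy (low modes after Grimme, 1 M) above the separated molecules at ωB97M-V/def2-TZVP//B3LYP-D3(BJ)/def2-SVP in the gas phase was 3.3 kcal/mol too low. Where does the step end? The closed ring comes with a -75.5 kcal/mol reaction energy in free energy (low modes after Grimme, 1 M) between the separate, relaxed molecules of the two sides at ωB97M-V/def2-TZVP//B3LYP-D3(BJ)/def2-SVP in the gas phase.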